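The drawing to read is `[CH:7]#[N+:1][CH2-:3].C[C:9](C)=[CH:6]OC(F)(F)F>>C[C:9]1(C)[CH:7]=[N:1][CH2:3][C@H:6]1OC(F)(F)F`. On the left, C7 carries one hydrogen and is triple-bonded to N1, and C3 is a methylene end on the other side of N1, with a formal positive charge on N1 and a formal negative charge on C3. In the alkene, C9 carries two methyl groups and no hydrogen, while C6 carries one hydrogen and an oxygen that bears the trifluoromethyl group. So the two ends of that double bond carry different groups. On the right, C7 is bonded to C9 and C3 is bonded to C6, so a five-membered ring closes through C9, C7, N1, C3 and C6. Two bonds form, C7-C9 and C3-C6, while C9-C6 drops to a single bond and C7-N1 drops to a double bond.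

The step drawn here, read from left to right, is a 1,3-dipolar cycloaddition of a nitrile ylide to an alkene.

The drawing says which atoms join, and it puts no number on the climb. The saddle point and the minima on both sides were optimised at B3LYP-D3(BJ)/def2-SVP, and every other level here is a single point on those geometries. How high is the barrier for this pair? And how far does that figure differ from one level to another? From here on, energies are given in electronic energy at B3LYP-D3(BJ)/def2-SVP in the gas phase and a barrier is counted from the separated molecules, unless something else is named. For the pair as drawn, the calculation finds a 7.9 kcal/mol barrier above the separated molecules, in electronic energy at B3LYP-D3(BJ)/def2-SVP in the gas phase.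

Now the single points, in turn. The first of them comes to a 14.0 kcal/mol barrier above the separated molecules, in electronic energy at B3LYP/6-31G(d)//B3LYP-D3(BJ)/def2-SVP in the gas phase. Next stands a 7.2 kcal/mol barrier above the separated molecules, in electronic energy at PBE0-D3(BJ)/def2-SVP//B3LYP-D3(BJ)/def2-SVP in the gas phase. Keeping that name and changing the basis set, the same saddle point comes to an 8.9 kcal/mol barrier above the separated molecules, in electronic energy at PBE0-D3(BJ)/def2-TZVP//B3LYP-D3(BJ)/def2-SVP in the gas phase. Another name again brings a 7.6 kcal/mol barrier above the separated molecules, in electronic energy at M06-2X/6-31G(d)//B3LYP-D3(BJ)/def2-SVP in the gas phase. The final single point in this set stands at a 10.4 kcal/mol barrier above the separated molecules, in electronic energy at ωB97X-D/6-311+G(d,p)//B3LYP-D3(BJ)/def2-SVP in the gas phase.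

What about the two ends of the path, the open partners against the ring product? Optimised structures on both sides give a reaction energy of -68.0 kcal/mol between the separate, relaxed molecules of the two sides, in electronic energy at B3LYP-D3(BJ)/def2-SVP in the gas phase. The first single point comes to a reaction energy of -64.0 kcal/mol between the separate, relaxed molecules of the two sides, in electronic energy at B3LYP/6-31G(d)//B3LYP-D3(BJ)/def2-SVP in the gas phase. Next stands a reaction energy of -77.4 kcal/mol between the separate, relaxed molecules of the two sides, in electronic energy at PBE0-D3(BJ)/def2-SVP//B3LYP-D3(BJ)/def2-SVP in the gas phase. Changing the basis set under that name brings a reaction energy of -74.0 kcal/mol between the separate, relaxed molecules of the two sides, in electronic energy at PBE0-D3(BJ)/def2-TZVP//B3LYP-D3(BJ)/def2-SVP in the gas phase. Another name comes to a reaction energy of -78.5 kcal/mol between the separate, relaxed molecules of the two sides, in electronic energy at M06-2X/6-31G(d)//B3LYP-D3(BJ)/def2-SVP in the gas phase. The final entry is a reaction energy of -75.8 kcal/mol between the separate, relaxed molecules of the two sides, in electronic energy at ωB97X-D/6-311+G(d,p)//B3LYP-D3(BJ)/def2-SVP in the gas phase.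

Back to the barrier, with each single point set beside the geometry's own level, in the same order as before. Beginning with the first pair, going from B3LYP-D3(BJ)/def2-SVP to B3LYP/6-31G(d)//B3LYP-D3(BJ)/def2-SVP, in electronic energy in the gas phase, raises the barrier, counted from the separated molecules, by 6.1 kcal/mol. Turning to the next pair, going from B3LYP-D3(BJ)/def2-SVP to PBE0-D3(BJ)/def2-SVP//B3LYP-D3(BJ)/def2-SVP, in electronic energy in the gas phase, moves the barrier, counted from the separated molecules, by 0.7 kcal/mol: the two values count as about the same. Then, for another pair, going from B3LYP-D3(BJ)/def2-SVP to M06-2X/6-31G(d)//B3LYP-D3(BJ)/def2-SVP, in electronic energy in the gas phase, moves the barrier, counted from the separated molecules, by 0.3 kcal/mol: the two values count as about the same. For the final pair, going from B3LYP-D3(BJ)/def2-SVP to ωB97X-D/6-311+G(d,p)//B3LYP-D3(BJ)/def2-SVP, in electronic energy in the gas phase, raises the barrier, counted from the separated molecules, by 2.5 kcal/mol.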